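Notes to self on the pair of dienes with an oxygen group. The reaction as drawn for the methoxy member: `CO/[CH:2]=[CH:1]/[CH:9]=[CH:3]/C.FC(F)[CH:7]=[O:6]>>CO[C@H:2]1[CH:1]=[CH:9][C@@H:3](C)[O:6][C@H:7]1C(F)F`. The acetoxy member is the same reaction with `C/C=C/C=C/OC(C)=O` in place of `C/C=C/C=C/OC`, and the aldehyde `O=CC(F)F` stays as it is.

Reading the diene from end to end: C2 carries the oxygen group, C1 and C9 are the inner carbons, and C3 carries a methyl group. On the aldehyde, C7 carries the difluoromethyl group and is double-bonded to O6. Two bonds form, C2-C7 and C3-O6. C1-C9 rises to a double bond. C2-C1 and C9-C3 drop to a single bond, and C7-O6 drops to a single bond. The ring of the drawn product holds six atoms, five carbons and one oxygen. Both members are taken along the endo path, with difluoromethyl as the reference group.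

The one change sits directly on C2, an atom that gains a bond. The oxygen attached there belongs to a plain ether group in the methoxy member and to an ester group in the acetoxy member.

The forecaster reasoned that the diene would give electrons to the carbonyl of the aldehyde. It reasoned that a stronger donor at C2 would bring a lower barrier. The forecaster thought that the methoxy oxygen would have its lone pair free for the diene. In the acetoxy member that lone pair should be shared with the neighbouring carbonyl, and the pull of that carbonyl should leave the diene poorer in electrons. The forecaster concluded that the methoxy member would have the lower barrier, and it guessed a size for the gap.

The level is ωB97M-V/def2-TZVP//B3LYP-D3(BJ)/def2-SVP in the gas phase, the energies are given in electronic energy and a barrier is counted from the separated molecules, unless something else is named. The blind forecast that the methoxy member would have the lower barrier does not hold: the barrier in electronic energy above the separated molecules at ωB97M-V/def2-TZVP//B3LYP-D3(BJ)/def2-SVP in the gas phase for the acetoxy member, 16.7 kcal/mol, is lower than that for the methoxy member, 20.5 kcal/mol. The barrier in electronic energy above the separated molecules at ωB97M-V/def2-TZVP//B3LYP-D3(BJ)/def2-SVP in the gas phase of the acetoxy member lies 3.8 kcal/mol below that of the methoxy member. The size of that gap: the blind forecast of 3.0 kcal/mol for the gap by which the methoxy member would lie below the other, both barriers taken in electronic energy above the separated molecules at ωB97M-V/def2-TZVP//B3LYP-D3(BJ)/def2-SVP in the gas phase, came out 6.8 kcal/mol too large.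

On to the two transition states, one member beside the other. The charges are IAO charges and the bond orders are of Wiberg's kind, in the IAO basis, at B3LYP-D3(BJ)/def2-SVP. C2 carries the changed group, and that is where I look to begin with. The charge on C2 at the transition state of the acetoxy member, 0.03 e, is more negative than that at the transition state of the methoxy member, 0.06 e.

Then the two forming bonds, C2-C7 at the substituted carbon and C3-O6 at the methyl end of the diene, plus the remaining reacting atoms. The two members are about the same in the share of its change in bond order that C2-C7 has made, the share of its change in bond order that C3-O6 has made, the charge on C3, the charge on C7 and the charge on O6, all at the transition state.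

The products of the two reactions come next: the reaction energy in electronic energy between the separate, relaxed molecules of the two sides at ωB97M-V/def2-TZVP//B3LYP-D3(BJ)/def2-SVP in the gas phase for the methoxy member, -29.9 kcal/mol, and that for the acetoxy member, -30.0 kcal/mol, are about the same. A second look at the two barriers: the barrier in electronic energy above the separated molecules at B3LYP-D3(BJ)/def2-SVP in the gas phase for the methoxy member, 13.4 kcal/mol, is higher than that for the acetoxy member, 9.7 kcal/mol.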